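The ring of atoms in which the bonds change holds five atoms at the transition state, and the reaction that builds it is `C[C:2](C)=[N+:3]=[N-:1].C[C:5]([N+](=O)[O-])=[CH2:6]>>C[C:2]1(C)[N:3]=[N:1][C@@:5](C)([N+](=O)[O-])[CH2:6]1`. I read a drawing like this one partner at a time. The first partner is a diazo compound. Its carbon, C2, carries two methyl groups and is drawn with a double bond to N3. N3 bears a formal plus charge and is drawn with a double bond to the end nitrogen, N1, which bears a formal minus charge. That makes a chain of three atoms, with C2 and N1 as its two ends. The second partner is a nitroalkene. C5 carries a methyl group and the nitro group, and a double bond joins it to C6, a methylene end.

Now the product. C2 is bonded to C6, and N1 is bonded to C5. Two bonds form, then: C2-C6 and N1-C5. They tie both ends of the chain to the two alkene carbons, so a ring closes. The drawn product is a five-membered ring, a pyrazoline, running from C2 through N3, N1, C5 and C6 and back to C2. C6-C5 drops to a single bond, and C2-N3 drops to a single bond. N3 and N1 are drawn doubly bonded on both sides of the arrow, and their formal charges are gone in the product. C2 keeps its two methyl groups, C5 keeps its methyl group and the nitro group, and C6 is the one methylene of the ring, standing between them. C5 is a stereocentre in the product, drawn with one configuration.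

How high is the barrier to this ring closure?

Each number in a solvent rests on single points at the gas-phase geometries, in electronic energy at B3LYP-D3(BJ)/def2-SVP, and is set against the gas phase; the barrier is counted from the complex of the two partners; up to 0.5 kcal/mol counts as about the same. The calculation gives this step a barrier of 7.8 kcal/mol in the gas phase. In the conductor-like model acetonitrile lowers the barrier by 2.6 kcal/mol and toluene lowers it by 1.3 kcal/mol. In SMD acetonitrile lowers the barrier by 2.2 kcal/mol and toluene lowers it by 0.9 kcal/mol. For each solvent the two continuum models, the conductor-like one and SMD, give barriers within 0.5 kcal/mol of each other. By charge is meant the IAO charge. The labelled atoms are the ring atoms of the drawn product, C2, N3, N1, C5 and C6: C2-C6 and N1-C5 form, C2-N3 drops to a single bond and C6-C5 drops to a single bond. The labelled atoms bear 0.20 e less charge, whatever its sign, at the transition state than at the reactant end of the path. Take 100 steps computed alike whose labelled atoms bear over 0.10 e less charge, signs aside, at the transition state: acetonitrile in the conductor-like model lowers the barrier in 31 of them, leaves it about the same in 37 and raises it in 32; this step is among the 31 with the lower barrier; in SMD acetonitrile lowers this step's barrier.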